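`[Pd+:5]([c:3]1ccccc1Nc1n(c2c(n1)cnc(Nc1ccccc1F)n2)CC)(<-[OH:2][B-:4]1([c:6]2ccc(F)cc2)OCCO1)<-[P:1](C(C)(C)C)(C(C)(C)C)C`

On both sides of this step, Pd5 keeps the aryl carbon C3 and the phosphine, O2 stays attached to Pd5 and B4, and the ethylene glycol ring stays on B4. You asked what it costs the fluorophenyl ring to change hosts, and the answer starts from this drawing: `[Pd+:5]([c:3]1ccccc1Nc1n(c2c(n1)cnc(Nc1ccccc1F)n2)CC)(<-[OH:2][B-:4]1([c:6]2ccc(F)cc2)OCCO1)<-[P:1](C(C)(C)C)(C(C)(C)C)C>>[Pd:5](<-[OH:2][B:4]1OCCO1)([c:6]1ccc(cc1)F)(<-[P:1](C(C)(C)C)(C)C(C)(C)C)[c:3]1ccccc1Nc1n(CC)c2c(cnc(n2)Nc2c(cccc2)F)n1`

The change drawn is a transmetalation from boron to palladium. The phosphine is di-tert-butylmethylphosphine, bound through P1. Beside the phosphine, Pd5 holds the aryl C3, with its long amino-linked tail, and the hydroxyl oxygen O2. B4 carries O2, the ethylene glycol ring and C6 of the fluorophenyl ring. The drawing leaves it out, but C6 bridges B4 and Pd5 from the start. The source of both geometries and energies is OrbMol v2 (a neural network potential). A forecaster worked from the drawing alone.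

The forecaster read palladium as a cationic square-planar centre and boron as a tetrahedral anionic boronate, tethered through O2, and judged the reactive geometry already prepared. It pictured the C6-B4 bond leaning over, with its electron pair moving onto the cationic metal. It took the para-fluoro group to weaken the nucleophilicity of C6 slightly, while the electron-rich phosphine and the positive charge still favoured transfer. It placed the cost in stretching a polar, fairly weak boron-carbon bond and in ring strain, and it settled on a modest barrier. It saw charge neutralisation as the driving force, as a zwitterionic pair became a neutral aryl palladium complex and a neutral planar boron ester stabilised by its oxygen lone pairs. It set against that gain the strongly donating phosphine opposite the new aryl group, the weakened donor O2 and the crowding of the aryl groups, and it predicted moderate exothermicity. It pictured a somewhat late saddle point, with the palladium-carbon bond nearly formed and the boron-carbon bond well stretched.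

Now the calculation. The potential aims to copy ωB97M-V with def2-TZVPD. Take the bonds first. The bond Pd5-C6 is completed, and C6-B4 is lost. At the outset Pd5-C6 is 2.33 Å, at the top 2.15 Å, at the finish 2.05 Å. The forecast of 2.25 Å for the forming bond at the saddle point ended up 0.10 Å too long. C6-B4 passes from 1.64 Å at the outset to 2.00 Å at the top. The guess for the breaking bond at the transition state, 1.85 Å, was 0.15 Å too short. B4-O2 measures 1.46 Å at the top, against 1.55 Å at the outset and 1.39 Å at the finish. The sum of the three oxygen-boron-oxygen angles at B4 is 325° at the outset, 342° at the top and 360° at the finish. At the outset Pd5-O2 is 2.14 Å, at the top 2.19 Å. Pd5-C3 moves from 1.99 Å at the outset to 1.99 Å at the top and to 1.98 Å at the finish. Around Pd5, C6 faces P1 and O2 faces C3 at the top. The angle P1-Pd5-C6 is 174° at the top and 172° at the finish. The scale is gas-phase electronic energy, from the starting form. The computation returns a barrier of 9.2 kcal/mol and 12.1 kcal/mol for the reverse step. The path was traced from one starting conformer. The forecast of 11.0 kcal/mol for the barrier was 1.8 kcal/mol too high. The end lies 2.9 kcal/mol below the start. The guess for the end minus the start, -9.0 kcal/mol, was 6.1 kcal/mol too low. No further arrangement of the groups round palladium was computed.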